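`C[CH:5]=[CH2:2].N[C:9](=O)[O:8]O`

Four atoms make up the ring in which the bonds change: C2, C5, O8 and C9. A careful reader asks what those four atoms are before trusting anything said about them, and the drawing answers that: `C[CH:5]=[CH2:2].N[C:9](=O)[O:8]O>>C[CH:5]([O:8]O)[CH2:2][C:9](N)=O`. On the left stands `[CH2:2]=[CH:5]C`, in which C5 and C2 share a double bond; C5 carries the methyl group and C2 is the methylene end. Beside it stands `N[C:9](=O)[O:8]O`. There C9 carries an amino group and a carbonyl oxygen and is bonded to O8, and O8 is bonded in turn to a second oxygen that bears a hydrogen. On the right stands `C[CH:5]([CH2:2][C:9](N)=O)[O:8]O`. Here C5 carries the methyl group and O8, with its second oxygen, while C2 links C5 to C9, and C9 has kept the amino group and the carbonyl oxygen. The two alkene carbons now stand between C9 and O8. Reading across the drawing, C2-C9 forms, C5-O8 forms, C9-O8 breaks, and C5-C2 drops to a single bond. Each side of the ring is one of these four bonds.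

The drawing settles which bonds change and nothing more. What remains open has to be asked one item at a time. Where on the path does the transition state lie? How high is it? Do the bonds change together or one after the other? At the transition state, which of the two new bonds has come further? Each question needs a number, and each number needs its terms. The level is B3LYP-D3(BJ)/def2-SVP in the gas phase and the energies are given in electronic energy, unless something else is named; a barrier is counted from the complex of the two partners. Also, by bond order is meant the Wiberg bond order in the IAO basis, by charge the IAO charge.

Three things are worth watching on the way through the ring: the distance from C2 to C9, the distance from C5 to O8, and the bond C9-O8, each with its bond order. In the calculation, 1% into the stretch of the path in which the bonds change, the electronic energy at B3LYP-D3(BJ)/def2-SVP in the gas phase stands at 20.8 kcal/mol above the complex of the two partners; C2-C9 is 2.54 Å long (bond order 0.03), C5-O8 is 2.39 Å long (0.02), C9-O8 is 1.40 Å long (0.92).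

Now the top of the path: where is it? The transition state comes at 42% of the stretch of the path in which the bonds change. And how high? The calculation finds a 52.4 kcal/mol barrier in electronic energy above the complex of the two partners at B3LYP-D3(BJ)/def2-SVP in the gas phase. Beside it stands a 55.3 kcal/mol barrier in electronic energy above the complex of the two partners at ωB97M-V/def2-TZVP//B3LYP-D3(BJ)/def2-SVP in the gas phase. A sceptic also wants to know how far the changes have come at that top. Judged by how far the bond changes have come, the transition state is early. Of the two new bonds, at the transition state, C5-O8 is less advanced than C2-C9. Do the changes come in separate stages? Along the path the bonds change in one stage. And where does each bond pass the midpoint of its own change? C2-C9 reaches half of its change at 42% of the stretch of the path in which the bonds change; C9-O8 reaches half of its change at 50% of that stretch; and C5-O8 reaches half of its change at 53% of that stretch.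

The same three bonds deserve a second look on the other side of the top. On the computed path, 74% into the stretch of the path in which the bonds change, the electronic energy at B3LYP-D3(BJ)/def2-SVP in the gas phase stands at 23.9 kcal/mol above the complex of the two partners; C2-C9 is 1.57 Å long (bond order 0.90), C5-O8 is 1.74 Å long (0.73), C9-O8 is 1.94 Å long (0.22). The point at 74% of that stretch is not the path's end: its energy stands 37.2 kcal/mol above the minimum at the product end of the path. The calculation gives a reaction energy in electronic energy between the minima at the two ends of the path at B3LYP-D3(BJ)/def2-SVP in the gas phase that comes to -13.3 kcal/mol.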